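Start with what is drawn: `CC(=O)/[CH:2]=[CH:1]/[CH:4]=[CH2:7].Fc1cc(F)cc([CH:8]=[O:9])c1>>CC(=O)[C@H:2]1[CH:1]=[CH:4][CH2:7][O:9][C@H:8]1c1cc(F)cc(F)c1`. C2, one end of the four-carbon chain, carries an acetyl group, while C7, the other end, is a methylene end. C8 is the aldehyde carbon and carries a phenyl ring with two fluorine atoms; O9 is its oxygen. What has to happen is readable from the two sides. C2-C8 forms and C7-O9 forms. C1-C4 rises to a double bond, and C2-C1, C4-C7 and C8-O9 each drop to a single bond. The product holds a six-membered ring with one oxygen in it.

As drawn, from left to right, this step is a hetero-Diels-Alder reaction of a diene with a heterodienophile.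

The optimised transition state is endo. A sceptic now asks what "the barrier" of this saddle point refers to. Which kind of energy is meant? Counted from where? Does the number depend on the level of theory, or on a surrounding medium?

A convention comes first. The setting, unless another is named: electronic energy, ωB97M-V/def2-TZVP//B3LYP-D3(BJ)/def2-SVP, the gas phase, with a barrier measured from the separated molecules. In that setting the step has a barrier of 22.9 kcal/mol above the separated molecules, in electronic energy at ωB97M-V/def2-TZVP//B3LYP-D3(BJ)/def2-SVP in the gas phase.

What does that figure leave out? Zero-point energy is the vibrational energy that a molecule keeps even at absolute zero. Counting it, the saddle point stands at a barrier of 24.6 kcal/mol above the separated molecules, in electronic energy with zero-point energy at ωB97M-V/def2-TZVP//B3LYP-D3(BJ)/def2-SVP in the gas phase. Enthalpy comes next, with a barrier of 23.8 kcal/mol above the separated molecules, in enthalpy at ωB97M-V/def2-TZVP//B3LYP-D3(BJ)/def2-SVP in the gas phase.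

What further choices remain? Harmonic modes give a barrier of 38.3 kcal/mol above the separated molecules, in free energy (harmonic, 1 atm) at ωB97M-V/def2-TZVP//B3LYP-D3(BJ)/def2-SVP in the gas phase. The other standard state gives a barrier of 36.4 kcal/mol above the separated molecules, in free energy (harmonic, 1 M) at ωB97M-V/def2-TZVP//B3LYP-D3(BJ)/def2-SVP in the gas phase. Low modes treated separately give a barrier of 39.5 kcal/mol above the separated molecules, in free energy (low modes after Grimme, 1 atm) at ωB97M-V/def2-TZVP//B3LYP-D3(BJ)/def2-SVP in the gas phase. That treatment at the other standard state gives a barrier of 37.6 kcal/mol above the separated molecules, in free energy (low modes after Grimme, 1 M) at ωB97M-V/def2-TZVP//B3LYP-D3(BJ)/def2-SVP in the gas phase.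

Then the method itself has to be questioned, with the geometries held fixed. On those same structures, the barrier in electronic energy above the separated molecules in the gas phase, always with the saddle point and the minima on both sides as optimised at B3LYP-D3(BJ)/def2-SVP, comes to 17.5 kcal/mol at B3LYP-D3(BJ)/def2-SVP, 20.6 kcal/mol at M06-2X/6-311+G(d,p), 24.9 kcal/mol at ωB97X-D/def2-TZVP and 22.9 kcal/mol at ωB97M-V/def2-TZVP. How large is each shift against the level that supplied the geometries? With B3LYP-D3(BJ)/def2-SVP as the reference, M06-2X/6-311+G(d,p)//B3LYP-D3(BJ)/def2-SVP gives a barrier, counted from the separated molecules, that is 3.1 kcal/mol higher, in electronic energy in the gas phase. Likewise, with B3LYP-D3(BJ)/def2-SVP as the reference, ωB97X-D/def2-TZVP//B3LYP-D3(BJ)/def2-SVP gives a barrier, counted from the separated molecules, that is 7.4 kcal/mol higher, in electronic energy in the gas phase.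

What happens once a continuum surrounds the molecules? One medium, two models: the barrier, counted from the separated molecules, moves by 0.9 kcal/mol on the way from the gas phase into a conductor-like polarizable continuum model of acetonitrile, at B3LYP-D3(BJ)/def2-SVP, in electronic energy: the two values count as about the same, and the barrier, counted from the separated molecules, moves by 0.8 kcal/mol on the way from the gas phase into the SMD (solvation model based on density) continuum model of acetonitrile, at B3LYP-D3(BJ)/def2-SVP, in electronic energy: the two values count as about the same. Another medium, the same two kinds of model: the barrier, counted from the separated molecules, moves by 0.5 kcal/mol on the way from the gas phase into a conductor-like polarizable continuum model of toluene, at B3LYP-D3(BJ)/def2-SVP, in electronic energy: the two values count as about the same, and the barrier, counted from the separated molecules, rises by 1.5 kcal/mol on the way from the gas phase into the SMD (solvation model based on density) continuum model of toluene, at B3LYP-D3(BJ)/def2-SVP, in electronic energy.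

Where does the step lead? The step shows a -12.0 kcal/mol reaction energy between the minima at the two ends of the path, in electronic energy at B3LYP-D3(BJ)/def2-SVP in the gas phase. The step has a -16.7 kcal/mol reaction energy between the minima at the two ends of the path, in electronic energy at ωB97M-V/def2-TZVP//B3LYP-D3(BJ)/def2-SVP in the gas phase.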